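Look at the groups on the reacting atoms in `COC[C:3]#[N+:1][CH-:5]/[CH:9]=[CH:6]/C>>COC[C:3]1=[N:1][CH:5]=[CH:9][C@H:6]1C`: C3 carries a methoxymethyl group, and C6 carries a methyl group and one hydrogen. The step drawn here, read from left to right, is a 1,5-electrocyclisation of a C-vinyl nitrile ylide. What does the reactant hold? You see an open chain: C3 is triply bonded to the positive N1, N1 is joined to the negative C5, which bears one hydrogen, and C5 is joined to C9, which is doubly bonded to C6. Which bond is new? C3-C6 forms, and it closes a five-membered ring of C3, N1, C5, C9 and C6. C5-C9 rises to a double bond, and C9-C6 drops to a single bond. In the product C3 bears the methoxymethyl group and a double bond to N1, both formal charges are gone, and C6 is a stereocentre. Geometries from B3LYP-D3(BJ)/def2-SVP; on them electronic energies in the gas phase, barriers from the reactant at its lowest located minimum. This step's barrier is 12.6 kcal/mol at B3LYP-D3(BJ)/def2-SVP and 10.3 kcal/mol at ωB97M-V/def2-TZVP: it moves by -2.3 kcal/mol. The median move among 145 steps of its class computed alike is -2.7 kcal/mol; between -3.6 kcal/mol and -2.0 kcal/mol fall eight of ten moves: this step lies inside that span. For a next step of this class computed alike, add the class's median to its barrier at B3LYP-D3(BJ)/def2-SVP and allow 0.9 kcal/mol either way for the barrier at ωB97M-V/def2-TZVP: no fewer than eight of ten counted steps lay within the allowance. By themselves this step's two barriers differ by 2.3 kcal/mol; once the median is added the distance is 0.4 kcal/mol (the sum: 9.9 kcal/mol): within the allowance. This step is itself among the 145 steps counted.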